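On the left of `CC1(C)C[CH-:1][C:8](=[CH2:4])[N+:5]1(C)C>>CC(C)(C[CH:1]=[C:8]=[CH2:4])[N:5](C)C`, N5 bears two methyl groups and a formal positive charge, C8 bears the methylene end C4 through a double bond, and C1 bears one hydrogen and a formal negative charge. A class here gathers steps in which the same bonds change; in this step a carbon-nitrogen bond breaks and a carbon-carbon single bond becomes a double bond; its fellow members are steps that start from one molecule, from a public data set, recomputed here. The sorting looks at the changing bonds and at which of them share an atom, at nothing beyond in the molecule; the members hold up to 10 non-hydrogen atoms. The reactant is a five-membered ring built from N5, C8, C1, a ring methylene carbon and a quaternary carbon with two methyl groups of its own. N5 is the one heteroatom of the ring, and the other four ring members are carbon. The quaternary carbon is bonded to N5, and the ring methylene carbon joins it to C1. N5 has four carbon neighbours: its two methyl carbons, C8 and the quaternary carbon. C8 has three neighbours, N5, C1 and C4, and carries no hydrogen, while C4 carries two. The two formal charges stand on N5 and C1, two atoms that share the neighbour C8. The bond that must break is N5-C8, one of the two ring bonds at N5, and its loss opens the ring. C1-C8 rises to a double bond. The product, `[CH2:4]=[C:8]=[CH:1]CC(C)(C)[N:5](C)C`, is an open chain with an allene at its end: C8 bears double bonds to both C1 and C4, C1 bears one hydrogen, C4 two hydrogens, and N5 is a neutral tertiary amine nitrogen with three carbon neighbours. The product as a whole bears no formal charge. In this class one molecule passes through the saddle point; level, geometries and harmonic frequencies: B3LYP-D3(BJ)/def2-SVP; an ideal gas, 298.15 K, 1 atm; barriers count from the minimum at the reactant end of the path. A Gibbs free energy of activation adds to the electronic barrier the changes in zero-point energy, thermal enthalpy and, times minus the temperature, entropy. This step's barrier: 1.8 kcal/mol in electronic energy, 1.5 kcal/mol in free energy; the correction is -0.3 kcal/mol. Four in five of 74 counted steps of the class show a correction from -1.6 kcal/mol to -0.5 kcal/mol, median -1.0 kcal/mol; this step's correction lies over that range. To estimate a further step of this class, take 1.0 kcal/mol off its electronic barrier and expect to be within 0.6 kcal/mol, as for at least four in five counted steps. Here: 0.8 kcal/mol with the median correction, 1.5 kcal/mol by the calculation: 0.7 kcal/mol apart, outside the margin.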